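`C/[CH:7]=[CH:4]/C.C[C:9](=[O:1])[O:8][OH:6]>>C[C@@H:7]1[C@@H:4](C)[O:6]1.C[C:9]([OH:1])=[O:8]`

`CS(=O)(=O)/[CH:4]=[CH:7]/C.C[C:9](=[O:1])[O:8][OH:6]>>CS(=O)(=O)[C@H:4]1[C@H:7](C)[O:6]1.C[C:9]([OH:1])=[O:8]`

The two reactions drawn here belong to one class: read from left to right, each is an epoxidation of an alkene by a peracid (the Prilezhaev reaction).

The methyl member and the methylsulfonyl member share their oxidant, peracetic acid, and the same set of bond changes. In the peracid, C9 carries the carbonyl oxygen O1 and the peroxide oxygen O8, and O8 is joined to O6, which bears the hydrogen H6. Each alkene offers the double bond C7-C4, and C7 carries a methyl group in both members. C7-O6 and C4-O6 form, so O6 bridges the two alkene carbons. O6-O8 breaks. O6-H6 breaks and H6-O1 forms, which places the hydrogen on the former carbonyl oxygen. As drawn, C7-C4 drops to a single bond, O8-C9 rises to a double bond, and C9-O1 drops to a single bond.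

The one group that is changed stands on C4, itself a reacting atom that gains a bond to O6. In the methyl member C4 bears a methyl group, and in the methylsulfonyl member it bears a methylsulfonyl group, attached through sulfur. Each member's products are acetic acid and an epoxide, a three-membered ring of two carbons and one oxygen. The epoxide keeps both substituents of its alkene.

At 1.0 kcal/mol or less a gap counts as too close to call; either member's barrier starts from the separated molecules; the level and the medium stay the same throughout: B3LYP-D3(BJ)/def2-SVP, in the gas phase; the geometries come from B3LYP-D3(BJ)/def2-SVP for both kinds of energy, the harmonic frequencies from the same level; a zero-point-corrected energy holds the electronic energy and the zero-point energy of the harmonic vibrations.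

In electronic energy the barrier is 10.5 kcal/mol for the methyl member and 13.1 kcal/mol for the methylsulfonyl member; the gap is 2.6 kcal/mol, and the lower barrier is the methyl member's.

The barriers in the zero-point-corrected energy are 10.5 kcal/mol for the methyl member and 12.7 kcal/mol for the methylsulfonyl member, a gap of 2.2 kcal/mol with the methyl member as the lower.

Going from electronic energy to the zero-point-corrected energy, the barrier of the methyl member moves by 0.0 kcal/mol, that of the methylsulfonyl member by -0.4 kcal/mol: the gap (the methylsulfonyl member's barrier less the methyl member's) goes from +2.6 kcal/mol to +2.2 kcal/mol and so moves by 0.4 kcal/mol.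

For the 551 pairs counted in this class, which 404 reactions make up, a barrier's move has a median size of 0.2 kcal/mol, a gap's move one of 0.1 kcal/mol, and eight of ten gaps move by no more than 0.3 kcal/mol; among the 390 pairs with a called gap in electronic energy the order is the same in the zero-point-corrected energy for 380, the other way round for none and too close to call for 10; this pair is one of those counted.

When a further pair of the class is taken up, take the gap in electronic energy as the estimate of the gap in the zero-point-corrected energy, usually to within 0.3 kcal/mol; a single barrier is another matter: its median move, 0.2 kcal/mol, is at least twice the gap's, 0.1 kcal/mol; none of these numbers says how accurate the harmonic treatment is.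

For this pair the gap's move is 0.4 kcal/mol: beyond the 0.3 kcal/mol that covers eight cases of ten; the order of the two holds, with the methyl member the lower in electronic energy as in the zero-point-corrected energy.

How often such an estimate holds was counted on some computed cases of the class; for further cases it may hold less often.

Outside that comparison, for steps of this kind ωB97M-V/def2-TZVP puts the electronic barrier about 12 kcal/mol higher than B3LYP-D3(BJ)/def2-SVP does, though ωB97M-V may overshoot there.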